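I start at the sulfur. It carries two ethyl groups and a doubly bonded nitrogen, and that nitrogen carries a sulfonyl group on a benzene ring with a chlorine on it.

Here is the step as drawn: `CC[S@:4]([CH2:1][CH3:7])=[N:5]S(=O)(=O)c1cccc(Cl)c1>>[CH2:7]=[CH2:1].CC[S:4][NH:5]S(=O)(=O)c1cccc(Cl)c1`.

I read the labels. S4 is the sulfur and N5 is the nitrogen. C1 is the methylene carbon of one ethyl group, bonded to S4. C7 is the methyl carbon of that same group, and it holds H7. The other ethyl group stays on S4 on both sides.

Now the bonds. H7-N5 forms. H7-C7 breaks. C1-S4 breaks. C7-C1 rises to a double bond. S4-N5 drops to a single bond.

As drawn, from left to right, this step is a syn elimination of a sulfilimine over five centres, the nitrogen taking the beta hydrogen, giving an alkene and a sulfenamide.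

I fix the structures next. The saddle point and the minima on both sides were optimised at B3LYP-D3(BJ)/def2-SVP. Every other level is a single point on those structures.

So I have three questions. How high does this saddle point stand above the reactant? How far does that number differ from level to level? Where does the reaction energy land at each level?

One convention comes in now. The setting, unless another is named: electronic energy, B3LYP-D3(BJ)/def2-SVP, the gas phase, with a barrier measured from the reactant at its lowest located minimum.

I take the shifts before the barriers, and the dispersion term comes first. At B3LYP-D3(BJ)/def2-SVP, in electronic energy, the D3(BJ) dispersion term moves the barrier, counted from the reactant at its lowest located minimum, by 1.0 kcal/mol: the two values count as about the same.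

Now I change the basis set alone. In electronic energy in the gas phase, the change from B3LYP-D3(BJ)/def2-SVP to B3LYP-D3(BJ)/6-31G(d)//B3LYP-D3(BJ)/def2-SVP raises the barrier, counted from the reactant at its lowest located minimum, by 3.2 kcal/mol.

Then I change functional and basis set in one move. In electronic energy in the gas phase, the change from B3LYP-D3(BJ)/def2-SVP to M06-2X/def2-TZVP//B3LYP-D3(BJ)/def2-SVP raises the barrier, counted from the reactant at its lowest located minimum, by 10.8 kcal/mol.

Next comes a further functional, with the first of two basis sets. In electronic energy in the gas phase, the change from B3LYP-D3(BJ)/def2-SVP to ωB97X-D/6-311+G(d,p)//B3LYP-D3(BJ)/def2-SVP raises the barrier, counted from the reactant at its lowest located minimum, by 6.2 kcal/mol.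

I finish the shifts with the second of those basis sets. In electronic energy in the gas phase, the change from B3LYP-D3(BJ)/def2-SVP to ωB97X-D/def2-TZVP//B3LYP-D3(BJ)/def2-SVP raises the barrier, counted from the reactant at its lowest located minimum, by 11.0 kcal/mol.

Now the barriers themselves, in the same order. One set of structures, the saddle point and the minima on both sides as optimised at B3LYP-D3(BJ)/def2-SVP, gives a barrier in electronic energy above the reactant at its lowest located minimum in the gas phase of 23.6 kcal/mol at B3LYP-D3(BJ)/def2-SVP, 22.6 kcal/mol at B3LYP/def2-SVP, 26.8 kcal/mol at B3LYP-D3(BJ)/6-31G(d), 34.4 kcal/mol at M06-2X/def2-TZVP, 29.8 kcal/mol at ωB97X-D/6-311+G(d,p) and 34.6 kcal/mol at ωB97X-D/def2-TZVP.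

That leaves the reaction energy, and I keep the same order of levels. For the geometry's own level the calculation finds a reaction energy that comes to 2.3 kcal/mol between the separate, relaxed molecules of the two sides, in electronic energy at B3LYP-D3(BJ)/def2-SVP in the gas phase. With the dispersion term taken out comes a reaction energy that comes to -5.4 kcal/mol between the separate, relaxed molecules of the two sides, in electronic energy at B3LYP/def2-SVP//B3LYP-D3(BJ)/def2-SVP in the gas phase. The changed basis set brings a reaction energy that comes to 6.4 kcal/mol between the separate, relaxed molecules of the two sides, in electronic energy at B3LYP-D3(BJ)/6-31G(d)//B3LYP-D3(BJ)/def2-SVP in the gas phase. The next level brings a reaction energy that comes to 7.1 kcal/mol between the separate, relaxed molecules of the two sides, in electronic energy at M06-2X/def2-TZVP//B3LYP-D3(BJ)/def2-SVP in the gas phase. After that stands a reaction energy that comes to 1.9 kcal/mol between the separate, relaxed molecules of the two sides, in electronic energy at ωB97X-D/6-311+G(d,p)//B3LYP-D3(BJ)/def2-SVP in the gas phase. The final level brings a reaction energy that comes to 8.1 kcal/mol between the separate, relaxed molecules of the two sides, in electronic energy at ωB97X-D/def2-TZVP//B3LYP-D3(BJ)/def2-SVP in the gas phase.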